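I start with what is drawn. `N(C(/[CH:9]=[CH:4]/c1c(cc(cc1)O)O)=O)c1ccccc1.[CH:1]1=[CH:6]C[CH:2]=[CH:7]1.c1c(cccc1)Nc1c(=O)c(c1Nc1ccccc1)=O>>c1(ccccc1)NC([C@@H:9]1[C@@H:4](c2ccc(O)cc2O)[C@@H:6]2C[C@H:2]1[CH:7]=[CH:1]2)=O.c1ccccc1Nc1c(Nc2ccccc2)c(c1=O)=O`

C9 carries the amide carbonyl, and the amide nitrogen carries a phenyl ring. C4 carries a benzene ring with two hydroxyl groups. C9 and C4 share the double bond of the substrate. In the cyclopentadiene, C6-C1 and C7-C2 are the double bonds, and a methylene group links C6 to C2. I see the diphenylsquaramide on both sides, drawn the same.

The drawing shows a Diels-Alder reaction of an unsaturated carbonyl compound with a squaramide beside it.

Which bonds change? Two bonds form, C4-C6 and C9-C2. C9-C4 becomes single. C6-C1 and C7-C2 each drop to a single bond. C1-C7 becomes double.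

What would one expect from the structures? The forecaster saw the structures, the changing bonds, the method and the questions, but no number. The forecaster reasoned that the amide carbonyl would be a weak acceptor because its nitrogen donated into it. The forecaster expected the dihydroxyphenyl ring on C4 to raise the acceptor orbital. It reasoned that conjugation with the ring would be partly given up as C4 pyramidalised. The forecaster concluded that these effects should push the barrier up. It expected the diphenylsquaramide to pull the barrier back by polarising the carbonyl.

The forecaster reasoned that polarisation by the carbonyl would make C4 the electrophilic end. It expected the diene to attack there first. It expected C4-C6 to be shorter than C9-C2 in the transition structure. Behind structures and energies stands a neural network potential, OrbMol v2. The potential aims to copy ωB97M-V with def2-TZVPD. Geometries and energies both carry a correction from a small network taught on related steps at the potential's target DFT level.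

Now I look at the transition state. The computed structure has C4-C6 measuring 2.12 Å and C9-C2 at 2.27 Å at the transition state. The guess of 2.08 Å for C4-C6 is 0.04 Å shorter than the calculated value. For the other new bond, the forecast of 2.42 Å for C9-C2 is 0.15 Å longer than the calculated value. For comparison I take C4-C6 at 1.57 Å at the path's product end and C9-C2 at 1.58 Å at the path's product end.

How far have the bonds changed at the saddle point? The Wiberg bond orders were computed with GFN2-xTB. The new bonds show C4-C6 with a bond order of 0.36 in the transition structure and C9-C2 with a bond order of 0.29. The double bond of the substrate gives C9-C4 with a bond order of 1.41. Across the cyclopentadiene I read C6-C1 with a bond order of 1.42, C1-C7 with a bond order of 1.41 and C7-C2 with a bond order of 1.47.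

How high is the step? Gas-phase electronic energy is meant, counted from the minimum on the reactant side; at the start of the path the molecules form a single complex. I get an activation barrier of 21.6 kcal/mol. The blind forecast of 19.0 kcal/mol for the barrier lies 2.6 kcal/mol under the calculated value. The start is one located arrangement of the partners, in one conformer, which need not be the lowest.

Where does the step finish? I get a -17.8 kcal/mol reaction energy, between the path's two minima, the products lying together as one complex. The carbonyl group on the alkene lies away from the diene (exo), and the other approach is not told here.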